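What the forecaster could see were the structures, the bonds marked to change, the level and the medium; what it could not see was any number of the calculation.

The drawn reaction is `O=[S:1]1(=O)[CH2:6][C:9](F)=[C:7](Cl)[CH2:4]1>>O=[S:1]=O.F[C:9](=[CH2:6])[C:7](Cl)=[CH2:4]`. The step drawn here, read from left to right, is a cheletropic loss of sulfur dioxide from a 3-sulfolene to a diene. The ring is five-membered. S1 carries two oxygens and links the methylene carbons C6 and C4, while C9 bears the fluorine and C7 the chlorine. The bonds C6-S1 and C4-S1 break. C6-C9 and C7-C4 rise to double bonds, and C9-C7 drops to a single bond. Sulfur dioxide leaves, and C6 and C4 remain as the methylene ends of the diene.

How high should the barrier be? The forecaster reasoned that the fluorine and the chlorine stood away from the bonds being broken and that their effect would be weak. It expected a barrier near or a little below that of the unsubstituted parent.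

How long should the two carbon-sulfur bonds be at the saddle point? The forecaster pictured both stretched beyond their normal length. It judged the ring nearly symmetric about these two bonds, so it expected the two distances to be almost equal. The forecaster thought that the bond beside the fluorine-bearing carbon might be very slightly longer.

Where on the path should the saddle point lie? The forecaster argued that the parent reaction was endothermic in electronic energy, so the saddle point should be late.

The energy comes next. The level is ωB97M-V/def2-TZVP//B3LYP-D3(BJ)/def2-SVP in the gas phase and the energies are given in electronic energy, unless something else is named; a barrier is counted from the minimum at the reactant end of the path. The energy balance of this step is a reaction energy of 12.2 kcal/mol in electronic energy between the minima at the two ends of the path at ωB97M-V/def2-TZVP//B3LYP-D3(BJ)/def2-SVP in the gas phase. In the calculation, the loss of sulfur dioxide from this ring has a barrier of 34.0 kcal/mol in electronic energy above the minimum at the reactant end of the path at ωB97M-V/def2-TZVP//B3LYP-D3(BJ)/def2-SVP in the gas phase. The blind forecast of 30.0 kcal/mol for the barrier in electronic energy above the minimum at the reactant end of the path at ωB97M-V/def2-TZVP//B3LYP-D3(BJ)/def2-SVP in the gas phase lies 4.0 kcal/mol under the calculated value.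

Then the geometry of the two carbon-sulfur bonds. The optimised ring has C6-S1 measuring 1.84 Å at the reactant end of the path and C4-S1 measuring 1.84 Å. The geometry then reaches C6-S1 measuring 2.39 Å at the transition state. The forecast of 2.42 Å for C6-S1 is 0.03 Å longer than the calculated value and counts as a hit. For the other carbon-sulfur bond the calculation has C4-S1 measuring 2.22 Å. The forecast of 2.38 Å for C4-S1 is 0.16 Å longer than the calculated value.

The last question is how far the electrons have moved between the atoms of the ring. The bond orders are of Wiberg's kind, in the IAO basis and the charges are IAO charges, at B3LYP-D3(BJ)/def2-SVP. The two bonds to sulfur carry a bond order of 0.31 for C6-S1 at the transition state and a bond order of 0.40 for C4-S1. Along the carbon chain the calculation shows a bond order of 1.37 for C6-C9, a bond order of 1.32 for C7-C4 and a bond order of 1.38 for C9-C7. The sulfur atom itself goes from 1.93 e on S1 at the reactant end of the path to 1.54 e on S1 at the transition state. C6-S1 has made 58% of its change in bond order, and C4-S1 has made 48% of its change in bond order. On average the two breaking bonds stand at 53% of their change in bond order. The step has a synchronicity of 0.90 at the transition state. Along the path the bonds change in one stage. The blind forecast that the transition state would be late does not hold: the transition state is central.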